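The first reaction as drawn: `[H]/N=[C:9](\C[CH:5]=[C:14](N)N)[NH2:3]>>[H]/N=[C:9]1\C[C@@H:5]1[C:14](N)(N)[NH2:3]`. The second reaction as drawn: `N1[C@@H]([CH2:8][CH:2]=[O:12])[C@H]1[CH3:10]>>N1[C@@H](/[CH:8]=[CH:2]\[OH:12])[C@H]1[CH3:10]`.

Which barrier stands higher, the one of the amidine that closes a three-carbon ring while an amino group passes along its chain, or the one of the aziridine aldehyde that hands two hydrogens along and ends as an enol, and how does the gap between the two compare in electronic energy and in free energy?

Start with the amidine and read it atom by atom. C9 is the amidine carbon: it holds a double bond to an imine nitrogen that bears one hydrogen, a single bond to the amino nitrogen N3, and a single bond to a methylene carbon. That methylene carbon links C9 to C5, an alkene carbon with one hydrogen. C5 is double-bonded to C14, and C14 bears two amino groups. So the molecule is an open chain of four carbons with two nitrogens on each end carbon, eight heavy atoms, and it holds no ring.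

Now what changes. C9-C5 forms, and with the methylene carbon already standing between those two atoms, a ring of three carbons closes. C9-N3 breaks and C14-N3 forms, so N3 leaves the amidine carbon and ends on C14. C14-C5 drops to a single bond. What is there at the end that was missing at the start: a cyclopropane ring built from C9, C5 and the methylene carbon. C9 keeps its double bond to the imine nitrogen, so the ring carries an imine on one ring carbon. C5 is now a ring carbon that keeps its one hydrogen and carries C14 as a substituent. C14 holds three amino groups, N3 among them, and it is joined to the ring by a single bond. The amidine group is gone, and so is the alkene. Two bonds form, one breaks, and one drops in order. At the saddle point the reacting atoms C9, C5, C14 and N3 form a ring of four atoms. Every hydrogen of this molecule stays on the atom that held it.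

Now the aziridine aldehyde. Its ring has three atoms: a nitrogen with one hydrogen and two carbons. One ring carbon bears a methyl group, whose carbon is C10, and H10 is one of its three hydrogens. The other ring carbon bears a side chain of two carbons. That chain begins at the methylene carbon C8, with H8 as one of its two hydrogens, and ends at the aldehyde carbon C2, double-bonded to the oxygen O12. Five carbons, one nitrogen and one oxygen make seven heavy atoms.

The changes run round the molecule. C8-H8 breaks and C10-H8 forms, so H8 passes from the side chain to the methyl carbon. C10-H10 breaks and O12-H10 forms, so H10 passes from that same carbon to the oxygen. C8-C2 rises to a double bond and C2-O12 drops to a single bond. At the end the side chain is an enol: C8 and C2 share a carbon-carbon double bond, and O12 is a hydroxyl oxygen on C2. C10 is again a methyl group, with the former H8 in the place of H10. The aziridine ring comes through with all its bonds in place. Two bonds form, two break, and two others change order. At the saddle point the reacting atoms C8, H8, C10, H10, O12 and C2 form a ring of six atoms.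

Now the two drawings next to each other. Each moves something along its chain in one step as drawn: the amidine an amino group, the aldehyde two hydrogens. Each also ends with a three-membered ring, made new in the amidine's case and carried along from the start in the aldehyde's. The differences are plain in the atoms. The amidine holds nitrogen as its one heteroatom; the aldehyde holds one nitrogen and one oxygen, and its carbonyl group ends as a hydroxyl group. The first reaction gives up a carbon-nitrogen bond at one carbon for a carbon-nitrogen bond at another and gains a carbon-carbon single bond for its alkene. The second reaction gives up two carbon-hydrogen bonds for one carbon-hydrogen bond and one oxygen-hydrogen bond.

Set against each other, in the second reaction a hydrogen is among the atoms whose bonds form or break, in the first reaction none is; both start from one molecule and end as one; the two are paired because their electronic barriers lie within 5.0 kcal/mol, their heavy atoms within three, they share no molecule and are not of one class.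

Each barrier is counted from the minimum at the reactant end of the path; all stand at ωB97M-V/def2-TZVP on geometries from B3LYP-D3(BJ)/def2-SVP in the gas phase. A frequency calculation at B3LYP-D3(BJ)/def2-SVP gives the zero-point and thermal terms; the temperature is 298.15 K.

Now the amidine that ends with its cyclopropane ring, then the aziridine aldehyde that ends as an enol.

From electronic energy to free energy, the first reaction's barrier in kcal/mol reads 76.5 (electronic energy), 74.8 (zero-point energy added), 74.0 (enthalpy), 76.8 (free energy, harmonic, 1 atm), 76.0 (free energy, low modes after Grimme, 1 M).

The barrier of the second reaction, kind by kind, in kcal/mol: 73.9 (electronic energy), 69.7 (with zero-point energy), 68.6 (enthalpy), 71.7 (free energy, harmonic, 1 atm), 71.2 (free energy, low modes after Grimme, 1 M).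

From 1 atm to 1 M neither free-energy barrier moves: in each reaction one species becomes one saddle point. What is left of the last step once the standard state is set aside, -0.8 in the first reaction and -0.5 kcal/mol in the second, is the low modes' treatment after Grimme.

In electronic energy the first reaction's barrier is the higher by 2.6 kcal/mol, in free energy (low modes after Grimme, 1 M) by 4.8 kcal/mol: the gap has grown by 2.2 kcal/mol. Zero-point energy gives +2.5, the step to enthalpy +0.3, the step to free energy -0.3 and the last step -0.3 kcal/mol to the first reaction's barrier less the second's: in sum +2.2 kcal/mol, from +2.6 kcal/mol in electronic energy to +4.8 kcal/mol in free energy (low modes after Grimme, 1 M); a plus raises the first reaction's barrier against the second's. No other step moves the gap as far as zero-point energy does; among pairs of this kind (a hydrogen at the changing bonds in one reaction alone; both from one molecule to one) drawn as this one is, computed alike, in which one step leads at all, it is that step in 74 of every 100. With zero-point energy the second reaction's barrier changes by -4.2 and the first reaction's by -1.7 kcal/mol: the lower step, by 2.5 kcal/mol, is the second reaction's.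

In the second reaction C8-H8 breaks at the methylene carbon between the aziridine ring and the aldehyde carbon C2. Above 2,500 cm-1 the first reaction has ten modes in the reactant and ten at the saddle point, the second nine and seven; in both the first count equals the number of bonds to hydrogen atoms; C8-H8 and C10-H10, the two bonds to hydrogen that break in the second reaction, stand beside two such modes that are missing at its saddle point; the first reaction has no bond to hydrogen that breaks and keeps every such mode.

Both drawings carry hydrogens on carbon and on nitrogen, and of the two zero-point steps the modes above 2,500 cm-1 give -0.4 in the first reaction and -8.4 kcal/mol in the second, 8.0 kcal/mol apart, the lower in the second reaction; all other modes together give -1.3 in the first and +4.2 kcal/mol in the second.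

H8 ends on C10 and H10 ends on O12 in the aziridine compound. In this pair, as in 79 of 100 of its kind, the lower zero-point step is that of the reaction with a hydrogen among the atoms whose bonds form or break; here every pair of the kind is counted, whichever step leads, and only the two zero-point steps are compared.

The modes above 2,500 cm-1 are the stretches of the bonds to hydrogen; in the second reaction the two bonds to hydrogen that break have no such stretch at the saddle point, and these stretches' zero-point energy comes off the barrier; the modes above 2,500 cm-1 put 8.0 kcal/mol between the two zero-point steps, and all other modes together take back 5.5 kcal/mol of it.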